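`COC(=O)C[C:1]1=[CH:9][CH2:8]O[CH2:5]1`

How high is the barrier when this ring loses dihydrogen, and what does its transition state look like?

On seeing the structures, the forecaster reasoned that the hydrogens on C8 and C5 would leave as a pair and join into one molecule. As drawn, from left to right, this step is a loss of dihydrogen from a five-membered ring (a 1,4-elimination across the ring).

Look at what is drawn. The reactant `COC(=O)C[C:1]1=[CH:9][CH2:8]O[CH2:5]1` holds a five-membered ring with one oxygen. C1 and C9 share the double bond, and C1 carries the side chain with the ester group. C8 and C5 flank the ring oxygen, with H8 on C8 and H5 on C5. The products are `COC(=O)C[c:1]1[cH:9][cH:8]o[cH:5]1` and dihydrogen. H8-C8 and C5-H5 break, and H8-H5 forms.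

The forecaster pictured the two hydrogens approaching each other across the ring while their bonds to carbon stretched. It reasoned that the barrier would be set by this awkward geometry. The forecaster argued that the ring oxygen would help a little by stabilising the new ring. The forecaster judged the ester-bearing side chain on C1 to be a spectator. At the transition state the forecaster expected the two bonds to carbon to be stretched well beyond their normal length. The H8-H5 distance should by then be close to that of free dihydrogen but still longer. The forecaster reasoned that the step should be roughly thermoneutral and that the motion should be symmetric. A transition state neither early nor very late would come from that, and the forecaster concluded that it would be central.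

Turn now to the calculation, where energies are given in free energy (low modes after Grimme, 1 atm) at ωB97M-V/def2-TZVP//B3LYP-D3(BJ)/def2-SVP in the gas phase, unless something else is named, and a barrier is counted from the reactant at its lowest located minimum. One question comes ahead of any height: what does a surrounding medium do to the climb? Going from the gas phase to the SMD (solvation model based on density) continuum model of acetonitrile at B3LYP-D3(BJ)/def2-SVP, in electronic energy, moves the barrier, counted from the reactant at its lowest located minimum, by 0.0 kcal/mol, which counts as about the same. For the other medium, going from the gas phase to the SMD (solvation model based on density) continuum model of toluene at B3LYP-D3(BJ)/def2-SVP, in electronic energy, moves the barrier, counted from the reactant at its lowest located minimum, by 0.0 kcal/mol, which counts as about the same.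

Now the height itself. With the saddle point and the minima on both sides kept as optimised at B3LYP-D3(BJ)/def2-SVP, the barrier in free energy (low modes after Grimme, 1 atm) above the reactant at its lowest located minimum in the gas phase comes to 48.0 kcal/mol at B3LYP-D3(BJ)/def2-SVP, 53.3 kcal/mol at M06-2X/6-31G(d), 47.7 kcal/mol at PBE0-D3(BJ)/def2-TZVP, 51.9 kcal/mol at ωB97X-D/def2-TZVP and 50.6 kcal/mol at ωB97M-V/def2-TZVP. The blind forecast of 48.0 kcal/mol for the barrier in free energy (low modes after Grimme, 1 atm) above the reactant at its lowest located minimum at ωB97M-V/def2-TZVP//B3LYP-D3(BJ)/def2-SVP in the gas phase lies 2.6 kcal/mol under the calculated value.

The saddle point at the top of that climb carries a single imaginary frequency of 1582i cm-1. Within that motion, of the stretching of the three forming and breaking bonds in the imaginary mode, H8-H5 makes up 53%. Of the stretching of the three forming and breaking bonds in the imaginary mode, H8-C8 makes up 24%, and of the stretching of the three forming and breaking bonds in the imaginary mode, C5-H5 makes up 23%.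

Next come the lengths. The path sets out from H8-C8 at 1.11 Å at the reactant end of the path and C5-H5 at 1.10 Å. The optimised saddle structure has H8-H5 at 1.06 Å at the transition state. The forecast of 1.02 Å for H8-H5 is 0.04 Å shorter than the calculated value and counts as a hit. The path closes with H8-H5 at 0.76 Å at the product end of the path. Back at the saddle structure, the calculation has H8-C8 at 1.51 Å at the transition state. The forecast of 1.40 Å for H8-C8 is 0.11 Å shorter than the calculated value. H8-C8 at the transition state, 1.51 Å, and C5-H5, 1.51 Å, are about the same.

The electrons need a measure of their own. The bond orders are of Wiberg's kind, in the IAO basis and the charges are IAO charges, at B3LYP-D3(BJ)/def2-SVP. The departing hydrogens start from H8 with a charge of 0.12 e at the reactant end of the path and H5 with a charge of 0.14 e. The saddle structure has H8 with a charge of 0.00 e at the transition state and H5 with a charge of 0.00 e. The three bonds on the move show an H8-H5 bond order of 0.42, an H8-C8 bond order of 0.46 and a C5-H5 bond order of 0.46. Inside the ring, the carbon framework has a C8-C9 bond order of 1.24, a C1-C5 bond order of 1.22 and a C9-C1 bond order of 1.59.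

How far has each bond come? H8-H5 has covered 42% of the way to its product bond order. For the two bonds to carbon, H8-C8 has covered 50% of the way to its product bond order, and C5-H5 has covered 50% of the way to its product bond order. H8-C8 and C5-H5 are about equally far along at the transition state, and along the path H8-C8 and C5-H5 change together. The three forming and breaking bonds have made 47% of their change in bond order on average at the transition state, with a synchronicity of 0.95 at the transition state. Along the path the bonds change in one stage. The blind forecast that the transition state would be central holds: the transition state is central.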